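What happens, bond by bond, when a carbonyl oxide meets an alcohol?

Good question, and the patient way to answer it is to begin at the reactant end, with the two partners as they are drawn, and to read the structures carefully. Here is the whole step, with labels on the reacting atoms: `C[C:9](C)=[O+:8][O-:4].FC(F)(F)CCCC[OH:7]>>C[C:9](C)([O:8][OH:4])[O:7]CCCCC(F)(F)F`. The step drawn here, read from left to right, is an addition of the O-H bond of a single water or alcohol molecule across a carbonyl oxide, computed in the gas phase.

Take the left side of the arrow. In `C[C:9](C)=[O+:8][O-:4]`, the central carbon C9 carries two methyl groups and a double bond to O8; O8 bears a positive formal charge, and the oxygen O4 attached to it bears a negative one. In `FC(F)(F)CCCC[OH:7]`, a chain of four methylene groups runs from the trifluoromethyl group to O7, and O7 carries H7.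

Now the right side of the arrow. C9 holds four single bonds there: two to the methyl groups, one to O7 and one to O8. O8 is joined to O4, O4 carries the former H7, and both formal charges are gone.

Comparing the two sides, two bonds form and one breaks: C9-O7 forms, O4-H7 forms, and O7-H7 breaks. C9-O8 drops to a single bond. H7 passes from O7 to O4, and O7 becomes bound to C9.

To follow those changes we need energies and bond orders, and each needs its convention. Unless the sentence names something else, read every energy as electronic energy at B3LYP-D3(BJ)/def2-SVP in the gas phase and every barrier as measured from the complex of the two partners. Throughout, bond orders are Wiberg bond orders in the IAO basis.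

The labels to watch are C9-O7, O4-H7 and O7-H7. In the calculation, 2% of the way along the stretch of the path in which the bonds change, the electronic energy at B3LYP-D3(BJ)/def2-SVP in the gas phase lies 6.2 kcal/mol above the complex of the two partners; C9-O7 measures 2.30 Å (bond order 0.12), O4-H7 measures 1.72 Å (0.14), O7-H7 measures 1.00 Å (0.74).

Where does the transition state lie? The transition state lies at 33% of the stretch of the path in which the bonds change.

How high is it? The climb comes out as a barrier of 9.0 kcal/mol above the complex of the two partners, in electronic energy at B3LYP-D3(BJ)/def2-SVP in the gas phase. Right beside it stands a barrier of 8.8 kcal/mol above the complex of the two partners, in electronic energy at ωB97M-V/def2-TZVP//B3LYP-D3(BJ)/def2-SVP in the gas phase.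

How far have the three bonds come at that saddle point? Early or late is judged here by the bond orders: on average the three forming and breaking bonds have come 27% of their way at the transition state (early under 40%, late over 60%), which makes it early; the place on the way, in per cent of the stretch, is a second measure. The path has a single stage.

Beyond the saddle point, look again at C9-O7, O4-H7 and O7-H7. On the computed path, 99% of the way along the stretch of the path in which the bonds change, the electronic energy at B3LYP-D3(BJ)/def2-SVP in the gas phase lies 21.8 kcal/mol below the complex of the two partners; C9-O7 measures 1.44 Å (bond order 0.92), O4-H7 measures 0.98 Å (0.80), O7-H7 measures 1.86 Å (0.07). At 99% of that stretch the path is not yet at its end: the energy there lies 4.8 kcal/mol above the minimum at the product end of the path. The step as a whole carries a -26.6 kcal/mol reaction energy between the minima at the two ends of the path, in electronic energy at B3LYP-D3(BJ)/def2-SVP in the gas phase.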